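The forecaster could see the structures, the bonds that change, the level and the medium; it could see no number of the calculation. I start where it started, with the drawing. The step as drawn is `CC(C)[C:6](=[O:3])/[CH:7]=[CH:4]\[O:9][SiH3:8]>>CC(C)/[C:6]([O:3][SiH3:8])=[CH:7]/[CH:4]=[O:9]`.

I read the left side. O9 carries the silyl group and sits on C4. C4 is double-bonded to C7, and C7 is joined to C6. C6 carries the isopropyl group and the carbonyl oxygen O3. Now the right side. The silyl group stands on O3, C6 is double-bonded to C7, and C4 is an aldehyde carbon with O9 as its carbonyl oxygen. I commit to the bond changes at silicon: O3-Si8 forms and O9-Si8 breaks. The chain between the two oxygens changes as well. C6-C7 rises to a double bond, and so does C4-O9. O3-C6 drops to a single bond, and so does C7-C4.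

The step drawn here, read from left to right, is a 1,5-shift of a silyl group between the two oxygens of a silyl enol ether of a 1,3-dicarbonyl compound.

Now I follow the forecaster. The forecaster reasoned that silicon would take a fifth ligand readily. It pictured the silyl group passing through a trigonal bipyramid with both oxygens apical and the three hydrogens equatorial. It assumed that the Z geometry would already keep the two oxygens near each other. From those points the forecaster inferred a number for the barrier. It thought the two ends would be nearly balanced. It argued that the product would give up a ketone carbonyl for an aldehyde carbonyl, and that it would gain a more substituted enol ether. It concluded that the transition state should be central. It expected both silicon-oxygen bonds to be stretched at the transition state. It reasoned that the isopropyl group beside O3 would make the forming bond lag slightly. It expected O3-Si8 to be marginally longer than O9-Si8.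

I turn to the calculation, and I take one question at a time. What does the step cost? What follows is electronic energy at ωB97X-D/def2-SVP on geometries from B3LYP-D3(BJ)/def2-SVP in the gas phase wherever nothing else is named, with each barrier counted from the minimum at the reactant end of the path. For this step the calculation gives a barrier in electronic energy above the minimum at the reactant end of the path at ωB97X-D/def2-SVP//B3LYP-D3(BJ)/def2-SVP in the gas phase that comes to 5.3 kcal/mol. The blind forecast of 17.0 kcal/mol for the barrier in electronic energy above the minimum at the reactant end of the path at ωB97X-D/def2-SVP//B3LYP-D3(BJ)/def2-SVP in the gas phase came out 11.7 kcal/mol too high.

Next I compare the two ends of the path. The step carries a 0.7 kcal/mol reaction energy in electronic energy between the minima at the two ends of the path at ωB97X-D/def2-SVP//B3LYP-D3(BJ)/def2-SVP in the gas phase.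

Now I go to the silicon and take the departing oxygen. I begin with O9-Si8 at 1.72 Å at the reactant end of the path. Next comes O9-Si8 at 1.91 Å at the transition state. The forecast of 1.90 Å for O9-Si8 came out 0.01 Å too short, which counts as a hit.

I move to the receiving oxygen. The optimised structure has O3-Si8 at 1.91 Å. The forecast of 1.95 Å for O3-Si8 came out 0.04 Å too long, which counts as a hit. The finished bond stands as O3-Si8 at 1.72 Å at the product end of the path. Side by side, O3-Si8 at the transition state, 1.91 Å, and O9-Si8, 1.91 Å, are about the same.

Lengths are settled, so I ask what the electrons are doing. The bond orders are of Wiberg's kind, in the IAO basis and the charges are IAO charges, at B3LYP-D3(BJ)/def2-SVP. At silicon I find O3-Si8 with a bond order of 0.47 at the transition state and O9-Si8 with a bond order of 0.47. Along the chain I find C6-C7 with a bond order of 1.34 and O3-C6 with a bond order of 1.40. The remaining pair stands as C4-O9 with a bond order of 1.42 and C7-C4 with a bond order of 1.40.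

Charges come next, one atom at a time. I read a charge of -0.52 e on O9 at the reactant end of the path, and then a charge of -0.45 e on O9 at the transition state. On the receiving side I read a charge of -0.44 e on O3 at the reactant end of the path, and then a charge of -0.47 e on O3 at the transition state. The atom in transit has a charge of 0.87 e on Si8 at the reactant end of the path, and then a charge of 0.84 e on Si8 at the transition state.

One question is left: where on the path does the transition state stand? O3-Si8 has made 60% of its change in bond order. O9-Si8 has made 41% of its change in bond order. By this measure the forming bond leads, so the forecaster's guess that it would lag slightly does not hold. On average the two forming and breaking bonds stand at 50% of their change in bond order. The step has a synchronicity of 0.81 at the transition state. The blind forecast that the transition state would be central holds: the transition state is central.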